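Start with what is on the page. In `CO[C:9](=O)[CH-:4]S(C)(=O)=O` the carbon C4 bears the formal negative charge and sits between two groups: the ester group, through C9, and the methylsulfonyl group. In `Br[C:7](=[CH2:5])[CH:6]=[O:3]` the carbon C7 bears the bromine and the aldehyde carbon C6, and it is double-bonded to C5, a methylene end. The step as drawn is `CO[C:9](=O)[CH-:4]S(C)(=O)=O.Br[C:7](=[CH2:5])[CH:6]=[O:3]>>CO[C:9](=O)[C@@H:4](S(C)(=O)=O)[CH2:5]/[C:7](Br)=[CH:6]/[O-:3]`.

The step drawn here, read from left to right, is a conjugate addition to an unsaturated carbonyl compound.

Reading the drawing, C4-C5 forms as a new bond, C5-C7 drops to a single bond, C7-C6 rises to a double bond and C6-O3 drops to a single bond. The formal negative charge ends up on O3.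

What would a chemist make of this with no computer at hand? The forecaster reasoned that the ester group and the methylsulfonyl group would pull charge off C4 and blunt its nucleophilicity. It reasoned that this would raise the barrier. The forecaster judged the acceptor a very good one, with C5 a terminal carbon conjugated with the aldehyde. The bromine on C7 was thought to help stabilize the developing negative charge. The forecaster pictured the charge well solvated on both sides in the polar continuum. It concluded that the step would have a real barrier.

For the energy of the whole step, the forecaster argued that a new sigma bond made at the expense of a pi bond should be favourable. It reasoned that the charge would also have to leave a site with two strong acceptors for an enolate with weaker support. The forecaster assumed that the continuum would dampen that difference. It expected the new bond to dominate and the step to run downhill.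

Now to the numbers. For all that comes next, the level is ωB97M-V/def2-TZVP//B3LYP-D3(BJ)/ma-def2-SVP (with p functions on hydrogen) in a conductor-like polarizable continuum model of dimethyl sulfoxide and the energies are given in electronic energy, unless something else is named; a barrier is counted from the separated molecules; the geometries were optimised in that medium too.

How high is the climb to the saddle point on the way to C4-C5? The saddle point has a barrier in electronic energy above the separated molecules at ωB97M-V/def2-TZVP//B3LYP-D3(BJ)/ma-def2-SVP (with p functions on hydrogen) in a conductor-like polarizable continuum model of dimethyl sulfoxide that comes to 1.9 kcal/mol. The blind forecast of 9.0 kcal/mol for the barrier in electronic energy above the separated molecules at ωB97M-V/def2-TZVP//B3LYP-D3(BJ)/ma-def2-SVP (with p functions on hydrogen) in a conductor-like polarizable continuum model of dimethyl sulfoxide came out 7.1 kcal/mol too high.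

One saddle point can be quoted as several numbers, all of them correct, and the choice lies in the zero and in the kind of energy. A second zero gives a barrier in electronic energy above the complex of the two partners at ωB97M-V/def2-TZVP//B3LYP-D3(BJ)/ma-def2-SVP (with p functions on hydrogen) in a conductor-like polarizable continuum model of dimethyl sulfoxide that comes to 6.6 kcal/mol.

Now the kinds of energy, one at a time, starting with the vibrations. Going from electronic energy to electronic energy with zero-point energy at B3LYP-D3(BJ)/ma-def2-SVP (with p functions on hydrogen) in a conductor-like polarizable continuum model of dimethyl sulfoxide raises the barrier, counted from the separated molecules, by 1.3 kcal/mol. On the same footing as the opening number, the saddle point then shows a barrier in electronic energy with zero-point energy above the separated molecules at ωB97M-V/def2-TZVP//B3LYP-D3(BJ)/ma-def2-SVP (with p functions on hydrogen) in a conductor-like polarizable continuum model of dimethyl sulfoxide that comes to 3.2 kcal/mol.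

The enthalpy of activation is the heat content of the saddle point minus that of the starting molecules, with the thermal energy of motion and the pressure-volume term counted in. The next entry is a barrier in enthalpy above the separated molecules at ωB97M-V/def2-TZVP//B3LYP-D3(BJ)/ma-def2-SVP (with p functions on hydrogen) in a conductor-like polarizable continuum model of dimethyl sulfoxide that comes to 3.0 kcal/mol.

Going from electronic energy to free energy (harmonic, 1 atm) at B3LYP-D3(BJ)/ma-def2-SVP (with p functions on hydrogen) in a conductor-like polarizable continuum model of dimethyl sulfoxide raises the barrier, counted from the separated molecules, by 13.7 kcal/mol. That step brings a barrier in free energy (harmonic, 1 atm) above the separated molecules at ωB97M-V/def2-TZVP//B3LYP-D3(BJ)/ma-def2-SVP (with p functions on hydrogen) in a conductor-like polarizable continuum model of dimethyl sulfoxide that comes to 15.6 kcal/mol.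

The low modes are a further choice, and with them the calculation has a barrier in free energy (low modes after Grimme, 1 atm) above the separated molecules at ωB97M-V/def2-TZVP//B3LYP-D3(BJ)/ma-def2-SVP (with p functions on hydrogen) in a conductor-like polarizable continuum model of dimethyl sulfoxide that comes to 17.0 kcal/mol.

The standard state is the last choice. It brings a barrier in free energy (harmonic, 1 M) above the separated molecules at ωB97M-V/def2-TZVP//B3LYP-D3(BJ)/ma-def2-SVP (with p functions on hydrogen) in a conductor-like polarizable continuum model of dimethyl sulfoxide that comes to 13.7 kcal/mol. With the low modes treated as before, it brings a barrier in free energy (low modes after Grimme, 1 M) above the separated molecules at ωB97M-V/def2-TZVP//B3LYP-D3(BJ)/ma-def2-SVP (with p functions on hydrogen) in a conductor-like polarizable continuum model of dimethyl sulfoxide that comes to 15.1 kcal/mol.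

Where does the step lead? The path shows a reaction energy of -13.7 kcal/mol in electronic energy between the minima at the two ends of the path at B3LYP-D3(BJ)/ma-def2-SVP (with p functions on hydrogen) in a conductor-like polarizable continuum model of dimethyl sulfoxide. It also shows a reaction energy of -13.5 kcal/mol in electronic energy between the minima at the two ends of the path at ωB97M-V/def2-TZVP//B3LYP-D3(BJ)/ma-def2-SVP (with p functions on hydrogen) in a conductor-like polarizable continuum model of dimethyl sulfoxide. The step carries a reaction energy of -21.6 kcal/mol in electronic energy between the separate, relaxed molecules of the two sides at ωB97M-V/def2-TZVP//B3LYP-D3(BJ)/ma-def2-SVP (with p functions on hydrogen) in a conductor-like polarizable continuum model of dimethyl sulfoxide. The blind forecast of -6.0 kcal/mol for the reaction energy in electronic energy between the separate, relaxed molecules of the two sides at ωB97M-V/def2-TZVP//B3LYP-D3(BJ)/ma-def2-SVP (with p functions on hydrogen) in a conductor-like polarizable continuum model of dimethyl sulfoxide came out 15.6 kcal/mol too high.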